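`C[N:1](O)/[CH:8]=[CH:4]\C#N`

Three atoms carry this reaction, and the drawing shows what sits on each: N1 bears a methyl group and a hydroxy group, its neighbour C8 bears one hydrogen, and C4, at the other end of the double bond, bears one hydrogen and the cyano group: `C[N:1](O)/[CH:8]=[CH:4]\C#N>>C[N@+:1]1(O)[C@H:4](C#N)[CH-:8]1`. A class here gathers steps in which the same bonds change; in this step a carbon-nitrogen bond forms and a carbon-carbon double bond becomes a single bond; its fellow members are steps that start from one molecule, from a public data set, recomputed here. Of a structure only the changing bonds, and which of them have an atom in common, decide on membership; 10 non-hydrogen atoms is the largest member's size. The reactant is an open-chain, uncharged molecule in which N1 is joined to the alkene carbon C8, and C8 is joined by a double bond to C4. N1 and the cyano group are drawn on the same side of that double bond. C8 is the one atom between N1 and C4 in this chain. In the step, N1-C4 forms and C8-C4 drops to a single bond. The product is a three-membered ring of N1, C4 and C8. In it N1 keeps the methyl and hydroxy groups and bears a formal positive charge, C8 bears its hydrogen and a formal negative charge, and C4 bears the cyano group and its hydrogen. N1 and C4 are both drawn as stereocentres, and the two formal charges stand on directly bonded ring atoms. The geometries come from B3LYP-D3(BJ)/def2-SVP; the barriers, electronic energies in the gas phase, count from the minimum at the reactant end of the path. From B3LYP/def2-SVP to B3LYP-D3(BJ)/def2-SVP this step's barrier goes from 85.2 kcal/mol to 85.1 kcal/mol: by -0.1 kcal/mol. The class's own record, 96 steps computed alike: a median move of -0.4 kcal/mol, eight of ten from -1.3 kcal/mol to +0.4 kcal/mol: this step lies inside that span. The class's median move is small, -0.4 kcal/mol, so it is the allowance that counts; what carries over to a next step computed alike is the barrier at B3LYP/def2-SVP plus the class's median, with an allowance of 0.9 kcal/mol, as an estimate of the barrier at B3LYP-D3(BJ)/def2-SVP: eight of ten or more of the counted steps lay inside. Taken as it is, this step's barrier at B3LYP/def2-SVP misses the one at B3LYP-D3(BJ)/def2-SVP by 0.1 kcal/mol; the sum with the median, 84.8 kcal/mol, is 0.3 kcal/mol off, within the allowance; for this one step adding the median widens the miss. This step belongs to the 96 steps counted.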